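In `N#Cc1ccc([C:5]#[N+:7][S-:4])cc1.CS[CH:1]=[CH2:9]>>CS[C@@H:1]1[C:5](c2ccc(C#N)cc2)=[N:7][S:4][CH2:9]1`, the bonds that have to be made are C5-C1 and S4-C9, and no bond has to be broken outright. What changes besides is bond order, at C5-N7 and at C1-C9. One reactant, `N#Cc1ccc([C:5]#[N+:7][S-:4])cc1`, holds a chain of three atoms: C5 is triple-bonded to N7, N7 is singly bonded to S4, and the drawing puts a positive formal charge on N7 and a negative one on S4. C5 carries a phenyl ring, and that ring has a cyano group at the para position. The cyano group has its own carbon-nitrogen triple bond, drawn unchanged on both sides of the arrow, and it is a separate thing from C5-N7. The other reactant, `CS[CH:1]=[CH2:9]`, has two carbons joined by a double bond: C1 bears a methylthio group and one hydrogen, and C9 is the terminal methylene carbon.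

Which end of the chain meets which end of the alkene? The labels answer this: C5 meets C1, the carbon with the methylthio group, and S4 meets the methylene carbon C9. The product, `CS[C@@H:1]1[C:5](c2ccc(C#N)cc2)=[N:7][S:4][CH2:9]1`, contains a five-membered ring, read round as C1, C5, N7, S4, C9 and back to C1. In it C1-C9 drops to a single bond, and C5 and N7 are joined by a double bond. Both formal charges are gone from the drawing: N7 is bonded to C5 and S4, and S4 is bonded to N7 and C9. C1 now carries four different substituents, and the drawing gives it a defined configuration. The methylthio group, the phenyl ring and the cyano group are carried through unchanged.

How high is the barrier of this step? No structure was relaxed in a solvent: each number there rests on single points at the gas-phase geometries and is set against the gas phase; energies are electronic, at B3LYP-D3(BJ)/def2-SVP, the barrier counted from the complex of the two partners; 0.5 kcal/mol or less counts as about the same. For this step the calculation finds a barrier of 15.0 kcal/mol in the gas phase. For acetonitrile, the conductor-like model raises the barrier by 1.2 kcal/mol; SMD raises it by 1.4 kcal/mol. For toluene, the conductor-like model raises the barrier by 0.6 kcal/mol; SMD raises it by 1.0 kcal/mol. Acetonitrile leaves the barrier 0.6 kcal/mol above where toluene leaves it, both in the conductor-like model. By charge is meant the IAO charge. The labelled atoms are, as drawn, C5, N7 and S4 of the three-atom chain and C1 and C9 of the alkene; C5-C1 and S4-C9 are the bonds that form, C1-C9 drops to a single bond, and C5-N7 is drawn triple in the reactant and double in the product. Signs aside, the labelled atoms bear about as much charge at the transition state as at the reactant end of the path. Take 100 steps computed alike whose labelled atoms bear about as much charge, signs aside, at the transition state: acetonitrile in the conductor-like model lowers the barrier in 46 of them, leaves it about the same in 36 and raises it in 18; this step is among the 18 with the higher barrier; in SMD acetonitrile raises this step's barrier.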